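Bonds to make and break, labels as in this step: `[CH3:3][OH:6].FC(F)(F)[C:8](c1ccccc1Cl)=[O:5]>>[CH2:3]=[O:6].FC(F)(F)[C@H:8](c1ccccc1Cl)[OH:5]`. As drawn, from left to right, this step is an uncatalysed transfer of two hydrogens from an alcohol to a carbonyl group. H3-C8 and H6-O5 have to form; H3-C3 and O6-H6 have to break.

The alcohol is methanol. C3 is its carbon, carrying three hydrogens, H3 among them, and bonded to O6, which carries H6. The other molecule is a ketone. C8 is its carbonyl carbon, double-bonded to O5, and its two other substituents are a trifluoromethyl group and a benzene ring. That ring has a chlorine on the carbon next to the one bonded to C8. Neither C8 nor O5 carries a hydrogen in the ketone. All the species as drawn are neutral.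

H3 passes from carbon to carbon: C3 loses it and C8 takes it up. H6 passes from oxygen to oxygen: O6 loses it and O5 takes it up. C3-O6 rises to a double bond, and C8-O5 drops to a single bond. C3 stays joined to O6, and C8 stays joined to O5. The trifluoromethyl group and the chlorinated ring are untouched, with no bond on them changing.

What is new on the right: formaldehyde, with its carbon C3 bearing two hydrogens, and a secondary alcohol, with the former H3 now on C8 and the former H6 now on O5. C8 now bears four different substituents, and the product is drawn as one configuration at that stereocentre.

The geometries come from B3LYP-D3(BJ)/def2-SVP; the barriers, electronic energies in the gas phase, count from the separated molecules. +1.3 kcal/mol: by so much this step's barrier moves from M06-2X/def2-TZVP, 24.6 kcal/mol, to ωB97M-V/def2-TZVP, 25.9 kcal/mol. Over 92 steps of the class, computed alike, that change has a median of +1.3 kcal/mol; its middle eight tenths run from +0.9 kcal/mol to +1.6 kcal/mol: this step lies inside that span. What to allow for on a next step of this class computed alike: 0.4 kcal/mol around the barrier at M06-2X/def2-TZVP with the class's median added, as in eight of ten or more of these steps. For this step too the sum came within the allowance: 25.9 kcal/mol, 0.0 kcal/mol from its barrier at ωB97M-V/def2-TZVP; with nothing added the two barriers lie 1.3 kcal/mol apart; this step is one of the 92 steps counted.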